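`C/[N+:7]([CH2-:2])=[CH:9]\C#N.N#C[C:4]#[CH:5]`

I start with what is drawn. The ylide `[CH2-:2]/[N+:7](C)=[CH:9]/C#N` has two carbon ends around N7. C2 is a bare methylene end. C9 carries a cyano group and one hydrogen. N7 carries a methyl group. The alkyne partner also offers two carbons. C5 carries a hydrogen. C4 carries the group that varies. In one member the alkyne is `[CH:5]#[C:4]C#N`, with a cyano group on C4. In the other it is `[CH:5]#[C:4]C(F)(F)F`, with a trifluoromethyl group on C4. That is the one change. Two bonds form: C9-C4 and C2-C5. The changed group therefore stands directly on an atom that gains a bond. The partner of that atom, C9, carries the ylide's own cyano group.

What should this change do? The forecaster reasoned that the barrier would depend on how low the alkyne could bring its empty orbital. The forecaster thought the cyano group would act as a conjugating acceptor and would take up electron density through the pi system. It expected the trifluoromethyl group to pull density only through the sigma framework and to bring that orbital down less. It also expected that group to stand in the way of C9 as the new bond formed. Both effects should point one way, and the forecaster concluded that the cyano member would have the lower barrier. It guessed a definite gap between the two members as well.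

Energies are given in electronic energy at ωB97M-V/def2-TZVP//B3LYP-D3(BJ)/def2-SVP in the gas phase, unless something else is named, and a barrier is counted from the separated molecules. On the direction of the effect, the blind forecast that the cyano member would have the lower barrier does not hold: the barrier in electronic energy above the separated molecules at ωB97M-V/def2-TZVP//B3LYP-D3(BJ)/def2-SVP in the gas phase for the cyano member, 0.1 kcal/mol, is higher than that for the trifluoromethyl member, -1.7 kcal/mol. The size comes next: the blind forecast of 4.0 kcal/mol for the gap by which the cyano member would lie below the other, both barriers taken in electronic energy above the separated molecules at ωB97M-V/def2-TZVP//B3LYP-D3(BJ)/def2-SVP in the gas phase, came out 5.8 kcal/mol too large. Read from the cyano member, the barrier in electronic energy above the separated molecules at ωB97M-V/def2-TZVP//B3LYP-D3(BJ)/def2-SVP in the gas phase of the cyano member lies 1.8 kcal/mol above that of the trifluoromethyl member.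

Now I go to the transition states. By bond order is meant the Wiberg bond order in the IAO basis, by charge the IAO charge, at B3LYP-D3(BJ)/def2-SVP. The transition state is early in both members. The group stands on C4. I ask about C9-C4, then C2-C5. Then I take the charges on the atoms of those bonds. The two members are about the same in the share of its change in bond order that C9-C4 has made, the share of its change in bond order that C2-C5 has made, the charge on C9, the charge on C2 and the charge on C5, all at the transition state. Now I set one bond against the other. C2-C5 and C9-C4 are about equally far along at the transition state of the trifluoromethyl member.

C4 itself remains. It is the atom that carries the change. The charge on C4 at the transition state of the trifluoromethyl member, -0.12 e, is more negative than that at the transition state of the cyano member, -0.09 e.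

I turn to where the step ends. The reaction energy in electronic energy between the separate, relaxed molecules of the two sides at ωB97M-V/def2-TZVP//B3LYP-D3(BJ)/def2-SVP in the gas phase for the trifluoromethyl member, -83.4 kcal/mol, is lower than that for the cyano member, -79.1 kcal/mol.

I close with one more pair of barriers. The cyano member has a -3.2 kcal/mol barrier in electronic energy above the separated molecules at B3LYP-D3(BJ)/def2-SVP in the gas phase for the cyano member. The trifluoromethyl member has a -4.2 kcal/mol barrier in electronic energy above the separated molecules at B3LYP-D3(BJ)/def2-SVP in the gas phase for the trifluoromethyl member.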